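The forecaster saw only the drawn structures, the list of bonds that change, the level of theory and the medium; no energy, no distance and no bond order from the calculation was available to it. The structures themselves say a good deal. In the reaction `Cl[C:4]1=[CH:9][CH:7]=[CH:8]C1.CNC(=O)[CH:3]=[CH2:6]>>CNC(=O)[C@H:3]1[C@H:8]2C[C@:4](Cl)([CH:9]=[CH:7]2)[CH2:6]1`, partner A is `Cl[C:4]1=[CH:9][CH:7]=[CH:8]C1`, which bears C4, C7, C8 and C9, and partner B is `[CH2:6]=[CH:3]C(=O)NC`, which bears C3 and C6. Partner A is a five-membered ring in which C4 carries the chlorine atom and is joined through C9 and C7 to C8, while a methylene group closes the ring between C8 and C4. Partner B has a terminal methylene carbon, C6, and next to it C3, which carries the methylamide group. In the product C4-C6 is a new bond and C8-C3 is a new bond, so a bicyclic skeleton results. C4-C9 drops to a single bond. C7-C8 drops to a single bond, and so does C6-C3. C9-C7 rises to a double bond. The reacting atoms form a ring of six atoms at the transition state, and the arrangement treated is exo, with the amide carbonyl group s-cis to the C6-C3 double bond.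

The forecaster reasoned that the methylene bridge fixes the four-carbon unit of the ring in its reactive form, so that no conformational price would be paid on that side. It reasoned that the amide group would pull electron density out of the alkene and bring its empty orbital down. The forecaster thought that the s-cis arrangement would keep this conjugation alive at the saddle point. The exo approach was expected to cost something against the best available channel, and the barrier was guessed accordingly. On the lengths, the forecaster argued that the carbonyl group would stabilise whatever character builds up on C3, so that C8-C3 should be the longer of the two new bonds. It reasoned that the chlorine on C4 would perturb that end and should stretch C4-C6. The two effects were expected to cancel in part, so that the difference between the two lengths should be mild. The forecaster judged both distances to lie between a nonbonded contact and a single bond, and it concluded that the transition state would be central.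

Geometry comes next. The optimised saddle point has a single imaginary frequency of 467i cm-1, and the path has a single stage. At the chlorine-bearing end the structure shows a C4-C6 distance of 2.13 Å at the transition state. For this bond, the forecast of 2.30 Å for C4-C6 was 0.17 Å too long. At the amide-bearing end the structure shows a C8-C3 distance of 2.32 Å. The forecast of 2.36 Å for C8-C3 was 0.04 Å too long, which counts as a hit. At the far end of the path the same two contacts have become a C4-C6 distance of 1.56 Å at the product end of the path and a C8-C3 distance of 1.59 Å.

The frontier orbitals bear on the direction of electron flow: the gap from the HOMO of partner B to the LUMO of partner A at B3LYP-D3(BJ)/def2-SVP, 6.0 eV, is larger than the gap from the HOMO of partner A to the LUMO of partner B at B3LYP-D3(BJ)/def2-SVP, 5.0 eV. A word on definitions is needed here: the bond orders are of Wiberg's kind, in the IAO basis and the charges are IAO charges, at B3LYP-D3(BJ)/def2-SVP. In the saddle-point structure partner A has given up 0.07 e of charge at the transition state.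

The height of the barrier needs a convention: unless something else is named, an energy here is an electronic energy at ωB97M-V/def2-TZVP on geometries from B3LYP-D3(BJ)/def2-SVP in the gas phase, and a barrier is counted from the separated molecules. The product side lies at a -32.5 kcal/mol reaction energy in electronic energy between the separate, relaxed molecules of the two sides at ωB97M-V/def2-TZVP//B3LYP-D3(BJ)/def2-SVP in the gas phase. A continuum also acts on the climb: going from the gas phase to the SMD (solvation model based on density) continuum model of toluene at B3LYP-D3(BJ)/def2-SVP, in electronic energy, raises the barrier, counted from the separated molecules, by 1.7 kcal/mol. With a second functional the calculation yields a barrier of 16.1 kcal/mol in electronic energy above the separated molecules at ωB97X-D/def2-TZVP//B3LYP-D3(BJ)/def2-SVP in the gas phase. The reference treatment gives a barrier of 13.6 kcal/mol in electronic energy above the separated molecules at ωB97M-V/def2-TZVP//B3LYP-D3(BJ)/def2-SVP in the gas phase. Set against that value, the blind forecast of 17.0 kcal/mol for the barrier in electronic energy above the separated molecules at ωB97M-V/def2-TZVP//B3LYP-D3(BJ)/def2-SVP in the gas phase was 3.4 kcal/mol too high.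

What remains is the place of the saddle point between the two ends of the path. The bond orders measure it: C4-C6 has covered 43% of the way to its product bond order at the transition state, and C8-C3 has covered 33% of the way to its product bond order. As a single figure, on average the two forming bonds stand at 38% of their change in bond order. On the look of the transition state, the blind forecast that the transition state would be central does not hold: the saddle point is early.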